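`C[C:7]([CH:3]=[CH2:6])=[CH2:1].C[C:4](c1ccccc1)=[S:2]>>C[C:7]1=[CH:3][CH2:6][C@@:4](C)(c2ccccc2)[S:2][CH2:1]1`

`N#C[C:7]([CH:3]=[CH2:6])=[CH2:1].C[C:4](c1ccccc1)=[S:2]>>C[C@@:4]1(c2ccccc2)[CH2:6][CH:3]=[C:7](C#N)[CH2:1][S:2]1`

The two reactions drawn here belong to one class: read from left to right, each is a hetero-Diels-Alder reaction of a diene with a thiocarbonyl compound.

What stays the same in both reactions is the thiocarbonyl compound `C[C:4](=[S:2])c1ccccc1`: C4 carries a methyl group and a phenyl ring and is double-bonded to S2. The backbone of the diene is also shared: C7-C1 and C6-C3 are its two double bonds, joined through the single bond C3-C7, and C1 and C6 are its two bare methylene ends.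

Both the methyl member and the cyano member join the same atoms. Two bonds form, C6-C4 and C1-S2, and no bond breaks outright. C4-S2 drops to a single bond. C7-C1 and C6-C3 each drop to a single bond, and C3-C7 rises to a double bond.

The one group that changes sits on C7. In the methyl member, C7 carries a methyl group; in the cyano member, it carries a cyano group, attached through the cyano carbon. C7 is an inner carbon of the diene and forms no new bond to the thiocarbonyl partner. It is directly bonded to C1, the carbon that picks up the sulfur, while C3 stands between it and C6.

The methyl member gives `C[C:7]1=[CH:3][CH2:6][C@@:4](C)(c2ccccc2)[S:2][CH2:1]1`, and the cyano member gives `C[C@@:4]1(c2ccccc2)[CH2:6][CH:3]=[C:7](C#N)[CH2:1][S:2]1`. Each product is a six-membered ring of S2, C1, C7, C3, C6 and C4. The ring keeps one carbon-carbon double bond, C3-C7, with the changed group still on C7. C4 keeps its methyl group and phenyl ring and is now a stereocentre.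

No lower barrier is named where the two lie within 1.0 kcal/mol; the numbers compared are barriers at B3LYP-D3(BJ)/def2-SVP in the gas phase; both kinds of energy rest on the geometries computed at B3LYP-D3(BJ)/def2-SVP, and the harmonic frequencies are computed there too; the zero of both barriers is the separated molecules; a zero-point-corrected energy holds the electronic energy and the zero-point energy of the harmonic vibrations.

In electronic energy the calculation gives 7.3 kcal/mol for the methyl member and 5.0 kcal/mol for the cyano member: the two lie 2.3 kcal/mol apart, and the cyano member has the lower barrier.

In the zero-point-corrected energy one finds a barrier of 8.3 kcal/mol for the methyl member and of 6.2 kcal/mol for the cyano member: the two lie 2.1 kcal/mol apart, and the cyano member has the lower barrier.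

Going from electronic energy to the zero-point-corrected energy, the barrier of the methyl member moves by +1.0 kcal/mol, that of the cyano member by +1.2 kcal/mol; with its sign, as the cyano member's barrier less the methyl member's, the gap reads -2.3 kcal/mol and then -2.1 kcal/mol: a move of 0.2 kcal/mol.

For the 80 pairs counted in this class, which 107 reactions make up, by size, the median move is 1.3 kcal/mol for a barrier and 0.1 kcal/mol for a gap, and eight gaps of ten move by 0.3 kcal/mol or less; where the gap is called in electronic energy, in 57 pairs, the order holds in the zero-point-corrected energy in 57, turns in none and is too close to call in none; this pair is one of those counted.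

Where a further pair of the class comes in, the gap in electronic energy carries over to the zero-point-corrected energy as it is, within 0.3 kcal/mol in eight cases of ten; the barriers themselves move at least twice as far: 1.3 kcal/mol in the median against 0.1 kcal/mol; these numbers leave aside how near the harmonic treatment comes to the truth.

This pair's own move of the gap, 0.2 kcal/mol, lies within the 0.3 kcal/mol that covers eight cases of ten; and the order stands: the lower barrier is the cyano member's in electronic energy and in the zero-point-corrected energy.

How often such an estimate holds was counted on some computed cases of the class; for further cases it may hold less often.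

On the same geometries the more reliable ωB97M-V/def2-TZVP gives electronic barriers of 13.4 kcal/mol for the methyl member and 12.4 kcal/mol for the cyano member. By those values the two barriers are too close to rank. With zero-point energy, by the same corrections as above, they become 14.4 kcal/mol for the methyl member and 13.6 kcal/mol for the cyano member, so there the two barriers are too close to rank.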